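Notes to self on `C[C:9]#[N+:2][O-:3].COC(=O)[C:8](F)=[CH2:1]>>COC(=O)[C@@:8]1(F)[O:3][N:2]=[C:9](C)[CH2:1]1`. Start with what sits where. In `C[C:9]#[N+:2][O-:3]` the carbon C9 carries a methyl group and is triply bonded to N2, which bears the formal positive charge; O3 on the far side of N2 bears the negative one. In `COC(=O)[C:8](F)=[CH2:1]` the alkene is C1-C8. C1 is a plain methylene end. C8 carries both a fluorine and the methyl ester group.

Now the product, `COC(=O)[C@@:8]1(F)[O:3][N:2]=[C:9](C)[CH2:1]1`. C9 is joined to C1 and O3 is joined to C8, so two new bonds form: C9-C1 forms and O3-C8 forms. That closes a five-membered ring as drawn, with fluorine and ester both on the ring carbon next to oxygen. C9-N2 drops to a double bond, and C1-C8 drops to a single bond. At the saddle point the reacting atoms form a ring of five atoms, and the ester carbonyl group is s-cis to the reacting C1-C8 double bond.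

The saddle point and the minima on both sides were optimised at B3LYP-D3(BJ)/def2-SVP in the gas phase; every other level below is a single point on those structures. Questions to carry along: how high is the barrier at the geometry's own level? What does each other level give for it, and for the reaction energy? Which way does each shift go, and by how much?

Convention before any energy: what follows is electronic energy at B3LYP-D3(BJ)/def2-SVP in the gas phase wherever nothing else is named, with each barrier counted from the separated molecules. At the geometry's own level the step has a barrier of 6.9 kcal/mol in electronic energy above the separated molecules at B3LYP-D3(BJ)/def2-SVP in the gas phase. For the two sides of the step there is a reaction energy in electronic energy between the separate, relaxed molecules of the two sides at B3LYP-D3(BJ)/def2-SVP in the gas phase that comes to -46.7 kcal/mol.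

Next, the other basis sets under the same functional name. The calculation finds a barrier of 5.9 kcal/mol in electronic energy above the separated molecules at B3LYP-D3(BJ)/6-31G(d)//B3LYP-D3(BJ)/def2-SVP in the gas phase. It comes with a reaction energy in electronic energy between the separate, relaxed molecules of the two sides at B3LYP-D3(BJ)/6-31G(d)//B3LYP-D3(BJ)/def2-SVP in the gas phase that comes to -50.3 kcal/mol.

Then the triple-zeta single point, which yields a barrier of 9.6 kcal/mol in electronic energy above the separated molecules at B3LYP-D3(BJ)/def2-TZVP//B3LYP-D3(BJ)/def2-SVP in the gas phase. As for the shift, going from B3LYP-D3(BJ)/def2-SVP to B3LYP-D3(BJ)/def2-TZVP//B3LYP-D3(BJ)/def2-SVP, in electronic energy in the gas phase, raises the barrier, counted from the separated molecules, by 2.7 kcal/mol. Beside it stands a reaction energy in electronic energy between the separate, relaxed molecules of the two sides at B3LYP-D3(BJ)/def2-TZVP//B3LYP-D3(BJ)/def2-SVP in the gas phase that comes to -43.0 kcal/mol.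

Finally the other functional name with that same triple-zeta basis. Here the computed result is a barrier of 13.7 kcal/mol in electronic energy above the separated molecules at ωB97X-D/def2-TZVP//B3LYP-D3(BJ)/def2-SVP in the gas phase. The product side comes out with a reaction energy in electronic energy between the separate, relaxed molecules of the two sides at ωB97X-D/def2-TZVP//B3LYP-D3(BJ)/def2-SVP in the gas phase that comes to -49.2 kcal/mol. Against the geometry's own level, going from B3LYP-D3(BJ)/def2-SVP to ωB97X-D/def2-TZVP//B3LYP-D3(BJ)/def2-SVP, in electronic energy in the gas phase, raises the barrier, counted from the separated molecules, by 6.8 kcal/mol.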